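How far along its path does the saddle point of this step lie, and does the step go with its class?

Let us take it slowly and begin at the reactant end of the path, where no bond has started to change. The step as drawn runs `FC(F)(F)/[C:9](=[CH:1]\CCCC[CH:2]=[CH2:8])[CH:6]=[CH2:7]>>FC(F)(F)[C:9]1=[CH:6][CH2:7][CH2:8][C@H:2]2CCCC[C@@H:1]21`.

The step drawn here, read from left to right, is an intramolecular Diels-Alder reaction.

Read the left-hand side atom by atom. It is one open chain, with no ring in it, and it carries three carbon-carbon double bonds. One joins C1 and C9, and another joins C6 and C7. The single bond C9-C6 links these two, so that C1, C9, C6 and C7 make up the diene, with C1 and C7 as its two ends. The third double bond joins C2 and C8, and it is the partner of the diene inside the same molecule. A tether of four methylene groups runs from C1 to C2 and holds the two parts in one chain.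

Now look at what each of these atoms bears. C9, an inner carbon of the diene, carries the trifluoromethyl group. C6, the other inner carbon, carries one hydrogen. C1 carries one hydrogen and the tether. C7 is a methylene end with two hydrogens. On the other double bond, C2 carries one hydrogen and the far end of the tether, and C8 is again a methylene end.

Next, go through the bonds that change on the way to the right-hand side. Two bonds form: C1-C2 joins one end of the diene to the carbon that holds the tether, and C7-C8 joins the two methylene ends. C1-C9 drops to a single bond. C6-C7 drops to a single bond. C2-C8 drops to a single bond. C9-C6 rises to a double bond.

The product has two six-membered rings that share one bond. That shared bond is C1-C2. One ring runs through C1, C9, C6, C7, C8 and C2, and the other runs through C1, C2 and the four methylene groups of the tether. The trifluoromethyl group stays on C9, which now shares the one remaining double bond with C6. C1 and C2 each keep one hydrogen, and both are drawn as stereocentres.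

Counted from the minimum at the reactant end of the path, the energies are electronic, at B3LYP-D3(BJ)/def2-SVP in the gas phase; how far a bond has come is measured by the share made of its change in Wiberg bond order from end to end of the path.

13.3 kcal/mol is the barrier, -43.8 kcal/mol the reaction energy.

The saddle point in numbers: C1-C2 2.30 Å (bond order 0.31) and C7-C8 2.28 Å (bond order 0.34).

The 166 steps of its class, computed alike, have a median of 35% for how far the two forming bonds have come at the saddle point, and eight of ten lie between 33% and 38%; here it is 33% on the mean: this step lies at the lower edge of that span, within a point of its end.

Cut in two at their median reaction energy, -36.3 kcal/mol, these steps part so: the more downhill half has its saddle points at a median of 34%, the other half at 37%: in this class the bonds have come less far at the saddle points of the more downhill steps; this step is of the more downhill half.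

Its class beside two others computed alike, in the order of their median reaction energies; each gives that median and the median of how far the bonds have come at the saddle points: this step's class, 166 steps: -36.3 kcal/mol, 35%; a 4 pi electrocyclic ring closure of a pentadienyl cation, 43 steps: -19.5 kcal/mol, 29%; an ester pyrolysis (syn elimination of an acid from a carboxylic or carbonic ester), 54 steps: +9.6 kcal/mol, 53%.

On a next step of this step's class allow for 3 points to either side of the class's median: eight of ten or more of its steps lie within that; less far the more downhill that next step is.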